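Study notes: one triene, two hydrogen shifts. The starting structure is `FC(F)(F)/[C:11]([CH3:1])=[CH:5]/[CH:3]=[CH:6]\[CH:7]=[CH:9]\F`. C1 is a methyl carbon on C11, and C11 also carries the trifluoromethyl group. C11 is double-bonded to C5, and the chain then runs on through C3, C6, C7 and C9, with C3-C6 and C7-C9 drawn as double bonds. C9 bears a single fluorine at the chain end. H1 is one of the three hydrogens on C1, and it is the atom that moves on both paths.

The fork is at the landing site. One path is the one-five hydrogen shift to EZ-triene: `F/C=C/[CH:6]=[CH:3]\[CH:5]=[C:11](\C(F)(F)F)[CH3:1]>>F/C=C/[CH2:6]/[CH:3]=[CH:5]\[C:11](C(F)(F)F)=[CH2:1]`. H1-C1 breaks and H1-C6 forms. C1-C11 rises to a double bond, C5-C3 rises to a double bond, C11-C5 drops to a single bond, and C3-C6 drops to a single bond. The other path is the one-seven hydrogen shift to ZZ-triene: `FC(F)(F)/[C:11]([CH3:1])=[CH:5]/[CH:3]=[CH:6]\[CH:7]=[CH:9]\F>>FC(F)(F)[C:11](=[CH2:1])/[CH:5]=[CH:3]\[CH:6]=[CH:7]/[CH2:9]F`. H1-C1 breaks here too, and H1-C9 forms. C1-C11 rises to a double bond, C5-C3 rises to a double bond, C6-C7 rises to a double bond, C11-C5 drops to a single bond, C3-C6 drops to a single bond, and C7-C9 drops to a single bond. Same hydrogen, same origin at C1, two landing sites.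

What can be guessed from the structures alone? The forecaster reasoned that the one-five shift would run suprafacially through a tight cyclic array. The forecaster pictured the open-chain triene twisting into a helix that would bring C1 over C9 for an antarafacial one-seven shift. The forecaster judged that the hydrogen would pass more readily along that helix. The forecaster argued that the trifluoromethyl group on C11 would act the same way on both paths. The forecaster expected that fluorine on C9 would cost the longer shift something, but that this would stay below its intrinsic advantage. The forecaster expected that the one-seven shift would have the lower barrier, and it guessed a figure for the gap.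

A note for later: the level is ωB97M-V/def2-TZVP//B3LYP-D3(BJ)/def2-SVP in the gas phase and the energies are given in electronic energy, unless something else is named; a barrier is counted from the reactant at its lowest located minimum. On the ordering of the two barriers, the blind forecast that the one-seven hydrogen shift to ZZ-triene path would have the lower barrier holds: the barrier in electronic energy above the reactant at its lowest located minimum at ωB97M-V/def2-TZVP//B3LYP-D3(BJ)/def2-SVP in the gas phase on the one-five hydrogen shift to EZ-triene path, 45.6 kcal/mol, is higher than that on the one-seven hydrogen shift to ZZ-triene path, 32.4 kcal/mol. The blind forecast of 9.0 kcal/mol for the gap by which the one-seven hydrogen shift to ZZ-triene path would lie below the other, both barriers taken in electronic energy above the reactant at its lowest located minimum at ωB97M-V/def2-TZVP//B3LYP-D3(BJ)/def2-SVP in the gas phase, came out 4.2 kcal/mol too small.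

Next stop, the two transition states: by bond order is meant the Wiberg bond order in the IAO basis, at B3LYP-D3(BJ)/def2-SVP. Take the one-five hydrogen shift to EZ-triene: H1-C6 has covered 48% of the way to its product bond order at the transition state of the one-five hydrogen shift to EZ-triene path. For the bond leaving C1, H1-C1 and H1-C6 are about equally far along at the transition state of the one-five hydrogen shift to EZ-triene path. On the one-seven hydrogen shift to ZZ-triene the landing site is C9: H1-C9 has covered 51% of the way to its product bond order at the transition state of the one-seven hydrogen shift to ZZ-triene path. The same check at C1 here: H1-C1 and H1-C9 are about equally far along at the transition state of the one-seven hydrogen shift to ZZ-triene path. As for position along the path, the transition state is central in both paths.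

Putting the two barriers side by side, the one-seven hydrogen shift to ZZ-triene path is favoured over the one-five hydrogen shift to EZ-triene path, of the paths computed, and the barrier in electronic energy above the reactant at its lowest located minimum at ωB97M-V/def2-TZVP//B3LYP-D3(BJ)/def2-SVP in the gas phase of the one-five hydrogen shift to EZ-triene path lies 13.2 kcal/mol above that of the one-seven hydrogen shift to ZZ-triene path. On how the bond changes compare at the saddle points, the two paths are about the same in the mean share of their change in bond order that the two forming and breaking bonds have made, the share of its change in bond order that H1-C1 has made and the synchronicity, all at the transition state.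

Now the far ends: the one-five hydrogen shift to EZ-triene ends at `C=C(/C=C\C/C=C/F)C(F)(F)F`, and the one-seven hydrogen shift to ZZ-triene ends at `C=C(/C=C\C=C/CF)C(F)(F)F`. Comparing the two ends, the reaction energy in electronic energy between the separate, relaxed molecules of the two sides at ωB97M-V/def2-TZVP//B3LYP-D3(BJ)/def2-SVP in the gas phase on the one-seven hydrogen shift to ZZ-triene path, 10.0 kcal/mol, is higher than that on the one-five hydrogen shift to EZ-triene path, 8.3 kcal/mol. One more check, with the method used for the geometries: the barrier in electronic energy above the reactant at its lowest located minimum at B3LYP-D3(BJ)/def2-SVP in the gas phase on the one-seven hydrogen shift to ZZ-triene path, 26.4 kcal/mol, is lower than that on the one-five hydrogen shift to EZ-triene path, 44.2 kcal/mol.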